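How far along its path does the saddle point of this step lie, and where does that place it among the steps of its own class?

At the reactant end of the path no bond has started to change yet. The two molecules standing there are `O=c1o[cH:5][c:8](C(F)(F)F)[cH:4][cH:2]1` and `C[C:1]#[C:7]C`, and the product at the other end is `C[C:1]1=[C:7](C)[C@@H:5]2OC(=O)[C@H:2]1[CH:4]=[C:8]2C(F)(F)F`. The step drawn here, read from left to right, is a Diels-Alder reaction of a 2-pyrone with an alkyne.

The pyrone is a six-membered ring of five carbons and one oxygen. Going round from the ring oxygen, the ring runs through C5, C8, C4 and C2 to the carbonyl carbon, and that carbon is bonded back to the ring oxygen. Two double bonds lie along this run, C8-C5 and C2-C4, and the single bond C4-C8 stands between them. The alkyne is an open chain whose triple bond joins the two inner carbons, C1 and C7.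

Now the groups at the reacting atoms. C5 and C2 are the two ends of the diene unit, and each bears one hydrogen. C5 is bonded directly to the ring oxygen, and C2 directly to the carbonyl carbon. The trifluoromethyl group sits on C8, next to C5, while C4, next to C2, bears a hydrogen. C1 and C7 each bear one methyl group.

Two bonds form in this step: C2-C1 forms between the ring carbon beside the carbonyl group and one alkyne carbon, and C5-C7 forms between the ring carbon beside the ring oxygen and the other alkyne carbon. No bond breaks. The remaining changes are changes of order: C8-C5 drops to a single bond, C2-C4 drops to a single bond, C4-C8 rises to a double bond, and C1-C7 goes from a triple to a double bond. The carbonyl group, the trifluoromethyl group and the two methyl groups stay as drawn on both sides.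

In the product, C2 and C5 are bridgeheads, each with one hydrogen, linked by three bridges: the lactone bridge of the carbonyl carbon and the oxygen, the C1-C7 bridge with its two methyl groups, and the C4-C8 bridge with the trifluoromethyl group on C8. Any two of these bridges make a six-membered ring.

Counted from the complex of the two partners, the energies are electronic, at B3LYP-D3(BJ)/def2-SVP in the gas phase; how far a bond has come is measured by the share made of its change in Wiberg bond order from end to end of the path. 26.9 kcal/mol up to the saddle point, -28.5 kcal/mol from end to end of the path. The saddle point in numbers: C2-C1 2.38 Å (bond order 0.27) and C5-C7 2.11 Å (bond order 0.39). 34%: so far, on the mean, the two forming bonds have come at the saddle point; over 157 steps of the class, computed alike, the median is 33%, and the middle eight tenths run from 31% to 35%: this step lies at the upper edge of that span, within a point of its end. These steps split at their median reaction energy, -31.9 kcal/mol: the more downhill half has its saddle points at a median of 32%, the other half at 34%: in this class the bonds have come less far at the saddle points of the more downhill steps; this step is of the less downhill half. From class to class: of the 154 classes computed alike, the third whose median reaction energies are the most downhill (-108.0 kcal/mol to -35.0 kcal/mol) has its classes' saddle points at a median of 26%, the middle third 39%, the third at the uphill end (-10.0 kcal/mol to +38.3 kcal/mol) 51%; this step's class, at -31.9 kcal/mol, is of the middle third; for related steps textbooks know this direction, the more downhill the earlier the saddle point, as the Hammond postulate. A next step of this step's class has 2 points to allow for around the class's median: eight of ten or more of its steps keep within that; less far the more downhill that next step is.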